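The reactant `[H]/N=[C:1](\N)[NH:5][C:2](=O)[NH2:3]` joins two carbon centres through one nitrogen. C1 carries an imine nitrogen and an amino group, and its third neighbour is the bridging N5. N5 bears one hydrogen and is also bonded to the carbonyl carbon C2. C2 holds the oxygen atom and the terminal amino nitrogen N3. The products are `N=[C:1](N)[NH2:3]` and `O=[C:2]=[NH:5]`. Reading the labels across the arrow gives the list of changes. In the first product N3 is attached to C1, so C1-N3 forms. In the second product N5 stays with C2 and the oxygen atom, so N5-C1 breaks and C2-N3 breaks. N5-C2, drawn single in the reactant, rises to a double bond in the product. The amino group on C2 is thus handed over to C1, while N5 leaves C1 and remains on the carbonyl carbon. The four labelled atoms C1, N5, C2 and N3 are linked in sequence in the reactant, and the new bond joins the two ends of that chain. At the saddle point the reacting atoms form a ring of four atoms. That saddle point and the minima on both sides of it were optimised at B3LYP-D3(BJ)/def2-SVP; each further level enters as a single point on those geometries. How high is the barrier for this exchange of partners? What does each of the other levels give for the same step? Where does the product end of the path lie relative to the reactant end? A convention comes before any energy: barriers are counted from the minimum at the reactant end of the path; unless something else is named they are given in electronic energy, in the gas phase, at B3LYP-D3(BJ)/def2-SVP. For the barrier, on the geometries optimised at B3LYP-D3(BJ)/def2-SVP, the saddle point's and those of the minima on both sides, the barrier in electronic energy above the minimum at the reactant end of the path in the gas phase comes to 66.7 kcal/mol at B3LYP-D3(BJ)/def2-SVP, 66.2 kcal/mol at M06-2X/def2-TZVP and 64.5 kcal/mol at ωB97M-V/def2-TZVP.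

The energy of the step is taken next, level by level. The geometry's own level yields an 18.3 kcal/mol reaction energy in electronic energy between the minima at the two ends of the path at B3LYP-D3(BJ)/def2-SVP in the gas phase. The next level on the same structures yields a 15.7 kcal/mol reaction energy in electronic energy between the minima at the two ends of the path at M06-2X/def2-TZVP//B3LYP-D3(BJ)/def2-SVP in the gas phase. The remaining level yields a 15.6 kcal/mol reaction energy in electronic energy between the minima at the two ends of the path at ωB97M-V/def2-TZVP//B3LYP-D3(BJ)/def2-SVP in the gas phase.

The shifts of the barrier against the geometry's own level come in the same order. In electronic energy in the gas phase, the change from B3LYP-D3(BJ)/def2-SVP to M06-2X/def2-TZVP//B3LYP-D3(BJ)/def2-SVP moves the barrier, counted from the minimum at the reactant end of the path, by 0.5 kcal/mol, which counts as about the same. In electronic energy in the gas phase, the change from B3LYP-D3(BJ)/def2-SVP to ωB97M-V/def2-TZVP//B3LYP-D3(BJ)/def2-SVP lowers the barrier, counted from the minimum at the reactant end of the path, by 2.1 kcal/mol.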